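Each of the two alkyne carbons and the boron carries one hydrogen, and the boron carries two aryloxy groups besides: `[CH:2]#[CH:8].Brc1ccc(O[BH:5]Oc2ccc(Br)cc2)cc1>>Brc1ccc(O[B:5](Oc2ccc(Br)cc2)[CH:2]=[CH2:8])cc1`. The step drawn here, read from left to right, is a hydroboration of an alkyne by a free monomeric borane, boron and hydrogen adding to one side over four centres. The alkyne is ethyne: C2 and C8 are joined by a triple bond, and each bears one hydrogen as its sole substituent. The two ends of that triple bond are alike in the drawing and are told apart by their labels alone. The labels assign the boron to C2 and H5 to C8. The borane has B5 bound to three atoms: H5 and the oxygen of each of two phenoxy groups. These two groups are identical, each a benzene ring with a bromine para to the oxygen. The atoms next to the reacting boron are therefore two oxygens, and the bromines stand on the rings, at the position opposite those oxygens. No formal charge is drawn on any atom of either molecule. Two bonds form in the step and one breaks. C2-B5 forms and joins the boron to one end of the alkyne. C8-H5 forms and places on the other end the hydrogen that the boron carried. B5-H5 breaks. C2-C8, drawn triple in the alkyne, is drawn double in the product. What is new in the product is a vinyl group on boron in place of the hydrogen: C2 now bears B5 and one hydrogen, and C8 bears two hydrogens, the former H5 among them. B3LYP-D3(BJ)/def2-SVP for energies, geometries and harmonic frequencies alike, ideal gases at 298.15 K and 1 atm each; in this class two molecules meet at the saddle point, and barriers count from the separated molecules. Zero-point energy, thermal enthalpy and entropy all change on the way up; the first two changes, and minus the temperature times the third, make the electronic barrier a free energy of activation. This step's barrier: 21.8 kcal/mol in electronic energy, 33.3 kcal/mol in free energy; the correction is +11.5 kcal/mol. At the saddle point the two partners travel and tumble as one body; the free motion that is lost shows in the entropy term, +11.7 kcal/mol by itself. Over 76 counted steps of the class: a median correction of +13.5 kcal/mol, +10.9 kcal/mol to +14.5 kcal/mol for four in five; this step's correction lies inside that range. For a further step of the class: its electronic barrier plus 13.5 kcal/mol, margin 2.6 kcal/mol: enough in at least four of five counted steps. Checked on this step itself: 35.3 kcal/mol from the rule, 33.3 kcal/mol from the calculation, a distance of 2.0 kcal/mol, inside the margin.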